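Which bonds change when this formate ester comes apart, and what does each reacting atom bear at the end?

As drawn, `C[CH:6](C)[C:1](C)(C)[O:5][CH:9]=[O:8]>>C[C:6](C)=[C:1](C)C.[O:5]=[CH:9][OH:8]` puts two methyl groups and the oxygen O5 on C1, and two methyl groups and the hydrogen H6 on the neighbouring C6.

The step drawn here, read from left to right, is an ester pyrolysis (syn elimination of an acid from a carboxylic or carbonic ester).

Take the ester end of the reactant. O5 joins C1 to the formyl carbon C9, and C9 bears one hydrogen and a double bond to the carbonyl oxygen O8. C1 is a tertiary carbon: its three carbon neighbours are the two methyl groups and C6, and it bears no hydrogen. C6 is bonded to three carbons as well, with H6 as its one hydrogen. The methyl groups on C1 and C6 carry hydrogens of their own, and none of these takes part in the step as drawn.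

Now the changes. H6 passes from C6 to the carbonyl oxygen: the H6-C6 bond breaks and the H6-O8 bond forms. O5 parts from C1: the C1-O5 bond breaks. Two bonds break, then, and one forms. At the saddle point the reacting atoms form a ring of six atoms, running H6, C6, C1, O5, C9, O8 and back to H6.

The C6-C1 bond rises to a double bond, which gives an alkene with two methyl groups on each of C6 and C1. O5-C9 rises to a double bond and C9-O8 drops to a single bond. In the formic acid that results, O5 is the carbonyl oxygen, O8 is the hydroxyl oxygen bearing the former H6, and C9 keeps its own hydrogen.

Both barriers count from the reactant at its lowest located minimum, at B3LYP-D3(BJ)/def2-SVP in the gas phase, with geometries and harmonic frequencies of that level; in this class one molecule passes through the saddle point. Added here is the change in zero-point energy, the energy that a molecule's vibrations keep even at absolute zero. 40.8 kcal/mol in electronic energy, 35.8 kcal/mol with zero-point energy: a correction of -5.0 kcal/mol. 208 reactions of the class are counted: their median correction is -4.7 kcal/mol, and four of five run from -5.1 kcal/mol to -4.2 kcal/mol. For a further reaction of the class: its electronic barrier less 4.7 kcal/mol, margin 0.5 kcal/mol: enough in at least four of five counted reactions. Here: 40.8 kcal/mol less 4.7 kcal/mol leaves 36.1 kcal/mol, against 35.8 kcal/mol computed: 0.3 kcal/mol apart, inside the margin.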